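In `CC(C)(c1ccccc1)[C:5]#[CH:3].C[B:7](Cl)[Cl:9]>>CC(C)(c1ccccc1)/[C:5](=[CH:3]/[B:7](C)Cl)[Cl:9]`, the bonds to be made are C3-B7 and C5-Cl9, and the bond to be broken is B7-Cl9. The step drawn here, read from left to right, is a haloboration of an alkyne, boron and the halogen adding to one side over four centres. On the left, C3 is the terminal carbon of the alkyne and carries its one hydrogen. C5 is the internal alkyne carbon, attached to a quaternary carbon that bears two methyl groups and a phenyl ring. The boron atom B7 carries a methyl group and two chlorine atoms, and Cl9 is the chlorine that changes partner. On the right, B7 keeps its methyl group and the other chlorine and is attached to C3, while Cl9 is attached to C5. C3-C5 is drawn as a triple bond in the alkyne and as a double bond in the product. The methyl groups and the phenyl ring on the quaternary carbon take part in none of the drawn bond changes.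

How high is the saddle point that joins the two sides, and what is the energy of the reaction? How far does each answer differ from one level of theory to another? The saddle point and the minima on both sides were optimised at B3LYP-D3(BJ)/def2-SVP in the gas phase. The three other levels taken up here are single points on those geometries. Unless something else is named, an energy here is an electronic energy at B3LYP-D3(BJ)/def2-SVP in the gas phase and a barrier is counted from the separated molecules. At the geometry's own level, the calculation arrives at a 6.9 kcal/mol barrier in electronic energy above the separated molecules at B3LYP-D3(BJ)/def2-SVP in the gas phase. The two sides of the step are separated by a -21.7 kcal/mol reaction energy in electronic energy between the separate, relaxed molecules of the two sides at B3LYP-D3(BJ)/def2-SVP in the gas phase.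

What do the other levels give on the same geometries? The one whose name opens with the same functional comes next, B3LYP/6-31G(d), with a basis set of its own. Single points on those geometries yield a 15.4 kcal/mol barrier in electronic energy above the separated molecules at B3LYP/6-31G(d)//B3LYP-D3(BJ)/def2-SVP in the gas phase. For the two sides they give a -13.9 kcal/mol reaction energy in electronic energy between the separate, relaxed molecules of the two sides at B3LYP/6-31G(d)//B3LYP-D3(BJ)/def2-SVP in the gas phase. With B3LYP-D3(BJ)/def2-SVP as the reference, B3LYP/6-31G(d)//B3LYP-D3(BJ)/def2-SVP gives a barrier, counted from the separated molecules, that is 8.5 kcal/mol higher, in electronic energy in the gas phase.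

Next comes ωB97X-D/def2-SVP, which has the basis set of the geometry's own level and another functional. Its single points on the same geometries yield a 9.8 kcal/mol barrier in electronic energy above the separated molecules at ωB97X-D/def2-SVP//B3LYP-D3(BJ)/def2-SVP in the gas phase. The two sides are separated here by a -20.8 kcal/mol reaction energy in electronic energy between the separate, relaxed molecules of the two sides at ωB97X-D/def2-SVP//B3LYP-D3(BJ)/def2-SVP in the gas phase. With B3LYP-D3(BJ)/def2-SVP as the reference, ωB97X-D/def2-SVP//B3LYP-D3(BJ)/def2-SVP gives a barrier, counted from the separated molecules, that is 2.9 kcal/mol higher, in electronic energy in the gas phase.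

That leaves PBE0-D3(BJ)/def2-TZVP, which has a functional and a basis set of its own. On the same geometries, the calculation arrives at a 7.9 kcal/mol barrier in electronic energy above the separated molecules at PBE0-D3(BJ)/def2-TZVP//B3LYP-D3(BJ)/def2-SVP in the gas phase. Between the two sides stands a -22.0 kcal/mol reaction energy in electronic energy between the separate, relaxed molecules of the two sides at PBE0-D3(BJ)/def2-TZVP//B3LYP-D3(BJ)/def2-SVP in the gas phase. With B3LYP-D3(BJ)/def2-SVP as the reference, PBE0-D3(BJ)/def2-TZVP//B3LYP-D3(BJ)/def2-SVP moves the barrier, counted from the separated molecules, by no more than 1.0 kcal/mol, in electronic energy in the gas phase: the two values count as about the same.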